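Two bonds break and two form in `CC(C)(C)c1cc[c:1](=[O:7])[nH:3]n1.[OH2:6]>>CC(C)(C)c1cc[c:1]([OH:7])[n:3]n1.[OH2:6]`: H3-N3 and O6-H6 break, H3-O6 and O7-H6 form.

As drawn, from left to right, this step is a tautomerisation by a 1,3-proton shift over one relay molecule.

Partner A is `CC(C)(C)c1cc[c:1](=[O:7])[nH:3]n1`, which bears C1, N3, H3 and O7, and partner B is `[OH2:6]`, which bears O6 and H6.

Go through the drawing atom by atom. H3 leaves N3 and ends on O6, and H6 leaves O6 and ends on O7, so partner B hands one hydrogen on and takes up another. The ring of partner A has six atoms, two of them nitrogen. C1 carries O7 and is bonded to N3. C1-O7 drops to a single bond in the product as drawn. The tert-butyl group stands on the ring carbon bonded to the second ring nitrogen, so it sits on none of the reacting atoms.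

Does the path pause at an intermediate on the way across? The path runs in one stage, through a saddle point with a single imaginary frequency of 1357i cm-1. The four forming and breaking bonds there have lengths of 1.29 Å for H3-O6 and 1.12 Å for O7-H6 and 1.23 Å for H3-N3 and 1.35 Å for O6-H6 at the transition state. What about the two bonds to H6, O7-H6 and O6-H6? Along the path O7-H6 and O6-H6 change together.

Bond orders and charges come in next: the charges are IAO charges and the bond orders are of Wiberg's kind, in the IAO basis, at B3LYP-D3(BJ)/ma-def2-SVP (with p functions on hydrogen). How far has the whole change come at the saddle point? On average the four forming and breaking bonds stand at 57% of their change in bond order at the transition state, and the transition state is central. Of the two bonds at O6, which has moved on? At the transition state, H3-O6 is less advanced than O6-H6. And how do the two forming bonds compare? The bond order of O7-H6 at the transition state, 0.53, is larger than that of H3-O6, 0.38. Which partner gives charge to the other? Partner A has given up 0.11 e of charge at the transition state, and partner B has taken up 0.11 e of charge at the transition state.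

Now the energy, with the terms that go with it: energies are given in electronic energy at ωB97M-V/def2-TZVP//B3LYP-D3(BJ)/ma-def2-SVP (with p functions on hydrogen) in a conductor-like polarizable continuum model of water, unless something else is named, and a barrier is counted from the separated molecules; the geometries were optimised in that medium too. What does it cost to bend each partner into its saddle-point shape? The electronic distortion energy of partner B at B3LYP-D3(BJ)/ma-def2-SVP (with p functions on hydrogen) in a conductor-like polarizable continuum model of water, 42.3 kcal/mol, is larger than that of partner A, 22.6 kcal/mol. What do the bent partners get back from each other? They meet with an electronic interaction energy of -51.2 kcal/mol between the two distorted partners at the transition state at B3LYP-D3(BJ)/ma-def2-SVP (with p functions on hydrogen) in a conductor-like polarizable continuum model of water.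

How high is the step, then? The calculation gives a barrier of 15.0 kcal/mol at ωB97M-V/def2-TZVP//B3LYP-D3(BJ)/ma-def2-SVP (with p functions on hydrogen) in a conductor-like polarizable continuum model of water, in electronic energy, above the separated molecules. And where does it end? The step closes with an 8.2 kcal/mol reaction energy at ωB97M-V/def2-TZVP//B3LYP-D3(BJ)/ma-def2-SVP (with p functions on hydrogen) in a conductor-like polarizable continuum model of water, in electronic energy, between the separate, relaxed molecules of the two sides.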